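Which groups sit at the reacting atoms of `CC(C)[S@:6](=[O:1])[S:7][CH2:2]c1cccc(C#N)c1>>CC(C)[S:6][OH:1].N#Cc1cccc([CH:2]=[S:7])c1`? S6 carries an isopropyl group, the doubly bound oxygen O1 and a second sulfur, S7. S7 has two neighbours, S6 and the benzylic carbon C2. C2 bears two hydrogens, one of them the named H2, and a benzene ring, and that ring has a cyano group meta to C2. O1 has S6 as its sole neighbour.

What kind of step is this? As drawn, from left to right, this step is a syn elimination of a thiosulfinate over five centres, giving a thiocarbonyl compound and a sulfenic acid.

How are the reacting atoms linked in the reactant? Read along the drawn bonds, they make an open chain: O1 on S6, S6 on S7, S7 on C2, and C2 on H2. The two ends of this chain, O1 and H2, are the atoms that become bonded.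

Which bonds change? The H2-C2 bond breaks and the H2-O1 bond forms. The S7-S6 bond breaks, which separates the molecule into two pieces. C2-S7 rises to a double bond.

What does each reacting atom bear in the products? In `CC(C)[S:6][OH:1]`, S6 has the isopropyl group and O1 as its two neighbours, with O1 now singly bound and carrying the former H2. In `N#Cc1cccc([CH:2]=[S:7])c1`, C2 bears one hydrogen and the benzene ring beside S7, and S7 has C2 as its sole neighbour.

The class here is one where one molecule passes through the saddle point; the barriers stand above the reactant at its lowest located minimum, and B3LYP-D3(BJ)/def2-SVP, gas phase, supplied energies, geometries and harmonic frequencies. A barrier with zero-point energy is the electronic barrier plus the change in the energy that vibrations retain at absolute zero. A correction of -3.6 kcal/mol leads from this step's barrier of 16.0 kcal/mol in electronic energy to 12.4 kcal/mol with zero-point energy. In the 96 steps counted for this class the median correction is -3.5 kcal/mol, four in five from -3.9 kcal/mol to -3.3 kcal/mol; this step's correction lies inside that range. Once 3.5 kcal/mol was taken off, the electronic barrier came within the margin, 0.4 kcal/mol, of the barrier with zero-point energy in at least four of five counted steps; estimate a further step likewise. On this step the rule predicts 12.5 kcal/mol, the calculation finds 12.4 kcal/mol, 0.1 kcal/mol away, inside the margin. A basis as small as def2-SVP describes oxidised sulfur poorly. This step's electronic barrier is better taken from ωB97M-V/def2-TZVP, which on the same geometries gives 25.3 kcal/mol.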